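Take the groups on the reacting atoms, as the reaction is drawn: `N#C[C:4]1=[C:1](c2cccc(Cl)c2)[C@@H:2]2O[C@H:8]1[CH:6]=[CH:7]2>>N#C[C:4]#[C:1]c1cccc(Cl)c1.o1[cH:2][cH:7][cH:6][cH:8]1`. On the left, C4 carries a cyano group and C1 a meta-chlorophenyl group, and neither of these two carbons bears a hydrogen. Next to them stand C8 and C2, each with one hydrogen and each bonded to the same bridging oxygen.

As drawn, from left to right, this step is a retro-Diels-Alder loss of an alkyne from a 7-oxanorbornadiene to a furan.

What exactly is the reactant, then? It is a bicyclic molecule with C2 and C8 as its two bridgeheads. Three bridges link them: the oxygen, the pair C1 and C4, and the pair C7 and C6. Each of the two carbon bridges holds a double bond, C4-C1 in one and C7-C6 in the other, and C6 and C7 carry one hydrogen each.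

What stands on the right? You now have two separate molecules. One is an alkyne, with a triple bond between C4 and C1, the cyano group on C4 and the meta-chlorophenyl group on C1. The other is furan, a five-membered ring of one oxygen and four carbons, running round from the oxygen through C2, C7, C6 and C8. It has no substituent, and each ring carbon holds one hydrogen.

Which bonds are gone? Two bonds break, C2-C1 and C8-C4, the single bonds that tie C1 and C4 into the bicycle. And what is new? C2-C7 rises to a double bond, and so does C6-C8. C7-C6 drops to a single bond. C4-C1, drawn double on the left, is drawn triple on the right.

The geometries come from B3LYP-D3(BJ)/def2-SVP and stay the same at both levels; a reaction energy is the difference between the separate, relaxed molecules of the two sides; the energies are electronic, in the gas phase. From B3LYP/def2-SVP to B3LYP-D3(BJ)/def2-SVP this step's reaction energy goes from 4.6 kcal/mol to 13.9 kcal/mol, a shift of +9.3 kcal/mol. Among the 242 steps counted for this class, the median shift is +7.0 kcal/mol, with eight of ten between +5.5 kcal/mol and +10.2 kcal/mol; this step is among those counted and lies inside that span. With a further step of this class in hand, the estimate of the reaction energy at B3LYP-D3(BJ)/def2-SVP is the value at B3LYP/def2-SVP plus 7.0 kcal/mol, allowing 3.2 kcal/mol (how far the span above reaches from its median); that margin is on the change of level alone. On this step: 4.6 kcal/mol plus 7.0 kcal/mol gives 11.6 kcal/mol, where B3LYP-D3(BJ)/def2-SVP gives 13.9 kcal/mol, a gap of 2.3 kcal/mol, inside the margin.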